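What is the barrier of the step `C[C:8]#[N+:4][CH2-:9].COC(=O)C[C:1](C)=[CH2:6]>>COC(=O)C[C@@:1]1(C)[C:8](C)=[N:4][CH2:9][CH2:6]1`, and from where is it counted?

In `C[C:8]#[N+:4][CH2-:9]` the carbon C8 carries a methyl group and is triply bonded to N4, which bears a formal positive charge. N4 is also bonded to C9, a methylene end with a formal negative charge. In `COC(=O)C[C:1](C)=[CH2:6]` the carbon C1 carries a methyl group and a methylene link to the ester group, and it is doubly bonded to C6, a terminal methylene end. Reading across the arrow, C8-C1 forms, C9-C6 forms, C8-N4 drops to a double bond, and C1-C6 drops to a single bond. The product `COC(=O)C[C@]1(C)CCN=C1C` holds a five-membered ring with one nitrogen in it, and one ring carbon bears both the methyl group and the ester side chain.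

The step drawn here, read from left to right, is a 1,3-dipolar cycloaddition of a nitrile ylide to an alkene.

How high does the saddle point of this step stand, and above what? What follows is electronic energy at ωB97M-V/def2-TZVP on geometries from B3LYP-D3(BJ)/def2-SVP in the gas phase, with each barrier counted from the separated molecules, wherever nothing else is named. The calculation finds a 5.8 kcal/mol barrier above the separated molecules, in electronic energy at ωB97M-V/def2-TZVP//B3LYP-D3(BJ)/def2-SVP in the gas phase. The two partners also form a complex at the reactant end of the path. That minimum is a starting point of its own, and the same saddle point carries an 11.4 kcal/mol barrier above the complex of the two partners, in electronic energy at ωB97M-V/def2-TZVP//B3LYP-D3(BJ)/def2-SVP in the gas phase.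

How far apart do the two zeros lie on the level used for the geometries? Counted from the complex of the two partners the barrier in electronic energy at B3LYP-D3(BJ)/def2-SVP in the gas phase is 7.1 kcal/mol higher than counted from the separated molecules. One caution: in a basis of this size each partner borrows the other's basis functions once the two are close, which lowers the complex and the transition state by a few kcal/mol against the separated molecules (basis-set superposition).

What do other levels give on these same geometries? Side by side, the barrier in electronic energy above the separated molecules in the gas phase, always with the saddle point and the minima on both sides as optimised at B3LYP-D3(BJ)/def2-SVP, comes to 2.0 kcal/mol at B3LYP-D3(BJ)/def2-SVP, 10.6 kcal/mol at B3LYP/6-31G(d), 4.7 kcal/mol at M06-2X/6-311+G(d,p), 6.2 kcal/mol at ωB97X-D/6-311+G(d,p) and 5.8 kcal/mol at ωB97M-V/def2-TZVP. Take the shifts level by level. With B3LYP-D3(BJ)/def2-SVP as the reference, B3LYP/6-31G(d)//B3LYP-D3(BJ)/def2-SVP gives a barrier, counted from the separated molecules, that is 8.6 kcal/mol higher, in electronic energy in the gas phase. Next, with B3LYP-D3(BJ)/def2-SVP as the reference, M06-2X/6-311+G(d,p)//B3LYP-D3(BJ)/def2-SVP gives a barrier, counted from the separated molecules, that is 2.7 kcal/mol higher, in electronic energy in the gas phase. Then, with B3LYP-D3(BJ)/def2-SVP as the reference, ωB97X-D/6-311+G(d,p)//B3LYP-D3(BJ)/def2-SVP gives a barrier, counted from the separated molecules, that is 4.2 kcal/mol higher, in electronic energy in the gas phase.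

Where does the step lead? The step has a reaction energy that comes to -71.7 kcal/mol between the minima at the two ends of the path, in electronic energy at ωB97M-V/def2-TZVP//B3LYP-D3(BJ)/def2-SVP in the gas phase. The same path shows a reaction energy that comes to -63.9 kcal/mol between the minima at the two ends of the path, in electronic energy at B3LYP-D3(BJ)/def2-SVP in the gas phase.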